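In `O=[c:3]1[o:1][c:4](-c2ccccc2Cl)[n:2][n:5]1C1CC1>>O=[C:3]=[O:1].Clc1ccccc1[C:4]#[N+:2][N-:5]C1CC1` two bonds have to break, C4-O1 and N5-C3, and every new feature of the products lies between atoms that are already joined. The step drawn here, read from left to right, is a loss of carbon dioxide from a 1,3,4-oxadiazol-2(3H)-one to a nitrile imine. The reactant `O=[c:3]1[o:1][c:4](-c2ccccc2Cl)[n:2][n:5]1C1CC1` is a neutral molecule built on a five-membered ring of two nitrogens, one oxygen and two carbons. Going round it, O1 joins C3 to C4, N2 joins C4 to N5, and N5 closes back on C3. C3 is the carbonyl carbon: it bears an exocyclic oxygen by a double bond, and its ring bonds go to O1 and N5. C4 carries the aryl group, a phenyl ring with a chlorine on the carbon next to the point of attachment. N5 carries a cyclopropyl group, and N2 bears no substituent. The two cuts divide the ring into two fragments: O1 stays on C3, while N2 and N5 stay on C4. One fragment, `O=[C:3]=[O:1]`, is carbon dioxide, in which C3-O1 is drawn as a double bond beside the carbonyl group. The other, `Clc1ccccc1[C:4]#[N+:2][N-:5]C1CC1`, is an open chain with a triple bond drawn at C4-N2, a positive formal charge on N2 and a negative formal charge on N5. Gas phase, electronic energies, barriers from the reactant at its lowest located minimum; the geometries come from B3LYP-D3(BJ)/def2-SVP. This step's barrier reads 51.6 kcal/mol at B3LYP/def2-SVP and 51.9 kcal/mol at B3LYP-D3(BJ)/def2-SVP, a move by +0.3 kcal/mol. Computed alike, 111 steps of its class show a median move of +0.1 kcal/mol; the middle eight tenths reach from -0.3 kcal/mol to +0.2 kcal/mol: this step lies over the upper end of that span. A small median move, +0.1 kcal/mol: the allowance is what to mind; on a next step computed alike the B3LYP/def2-SVP barrier and the class's median together estimate the barrier that B3LYP-D3(BJ)/def2-SVP would give, allowance 0.4 kcal/mol: it held in eight of ten or more of these steps. By themselves this step's two barriers differ by 0.3 kcal/mol; once the median is added the distance is 0.2 kcal/mol (the sum: 51.7 kcal/mol): within the allowance; that allowance is the span's longer side from the median: a step can lie beyond the end nearer the median and within the allowance. This step is not among the 111 steps counted.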